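`Fc1c(F)c(F)c(-[c:9]2nc[cH:2][n:1][n:3]2)c(F)c1F.C1CC1[C:7]#[CH:8]`

A pentafluorophenyl group sits on C9, and a hydrogen sits on C2, the ring carbon across from it. N3 stands next to C9 and N1 next to C2, and these two nitrogens are bonded to each other. In the alkyne, a cyclopropyl group sits on C7 and a hydrogen on C8. The step as drawn is `Fc1c(F)c(F)c(-[c:9]2nc[cH:2][n:1][n:3]2)c(F)c1F.C1CC1[C:7]#[CH:8]>>Fc1c(F)c(F)c(-[c:9]2nc[cH:2][c:7](C3CC3)[cH:8]2)c(F)c1F.[N:1]#[N:3]`. Partner A is `Fc1c(F)c(F)c(-[c:9]2nc[cH:2][n:1][n:3]2)c(F)c1F`, which bears N1, C2, N3 and C9, and partner B is `[CH:8]#[C:7]C1CC1`, which bears C7 and C8. The step drawn here, read from left to right, is a Diels-Alder reaction of a triazine or pyridazine with an alkyne in which dinitrogen leaves in the same kinetic step. From the saddle point the path followed at this level leads down to the aromatic ring and dinitrogen and passes the bicyclic adduct's geometry without stopping at a minimum.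

Which bonds change? Reading the two sides against each other, C9-C8 and C2-C7 form, and C9-N3 and N1-C2 break, so N1 and N3 leave the ring as dinitrogen and C7 and C8 take their place in it. What stays open is how these four bonds share out the work: how stretched are they at the saddle point, and does any of them run ahead?

Start with the distances. The optimised transition state has 2.14 Å for C9-C8 and 2.17 Å for C2-C7 and 1.40 Å for C9-N3 and 1.38 Å for N1-C2 at the transition state. The two bonds that are going started out as C9-N3 at 1.34 Å at the reactant end of the path and N1-C2 at 1.33 Å. The new bonds end as C9-C8 at 1.40 Å at the product end of the path and C2-C7 at 1.40 Å.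

Do the two new bonds keep pace with each other? The bond orders are of Wiberg's kind, in the IAO basis and the charges are IAO charges, at B3LYP-D3(BJ)/def2-SVP. Along the path C9-C8 and C2-C7 change together, and at the transition state, C9-C8 and C2-C7 are about equally far along. In numbers, C9-C8 stands at 26% of its change in bond order at the transition state, and C2-C7 stands at 24% of its change in bond order.

Then the two ring bonds that have to go: do they keep pace with the new ones? Along the path C9-N3 lags behind C9-C8, and along the path N1-C2 lags behind C2-C7. C9-N3 stands at 18% of its change in bond order at the transition state, and N1-C2 stands at 16% of its change in bond order.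

Where between the two ends does this saddle point lie? The four forming and breaking bonds have made 21% of their change in bond order on average, and this is an early transition state. The path runs in two stages through a single transition state, with no minimum between them.

Which partner gives electrons as the new bonds start to close? Partner B has given up 0.09 e of charge at the transition state, and partner A has taken up 0.09 e of charge at the transition state.

What does it cost to bend each partner into its shape at the saddle point? The level is B3LYP-D3(BJ)/def2-TZVP//B3LYP-D3(BJ)/def2-SVP in the gas phase and the energies are given in electronic energy, unless something else is named; a barrier is counted from the complex of the two partners. The electronic distortion energy of partner B at B3LYP-D3(BJ)/def2-SVP in the gas phase, 13.6 kcal/mol, is smaller than that of partner A, 23.7 kcal/mol. Against that cost stands an electronic interaction energy of -17.2 kcal/mol between the two distorted partners at the transition state at B3LYP-D3(BJ)/def2-SVP in the gas phase.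

How high, then, is the step itself? The calculation gives a barrier of 28.6 kcal/mol in electronic energy above the complex of the two partners at B3LYP-D3(BJ)/def2-TZVP//B3LYP-D3(BJ)/def2-SVP in the gas phase. And where does the step end, with dinitrogen gone and the new ring in place? The path closes on a reaction energy in electronic energy between the minima at the two ends of the path at B3LYP-D3(BJ)/def2-TZVP//B3LYP-D3(BJ)/def2-SVP in the gas phase that comes to -98.5 kcal/mol.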